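Which bonds have to be made and broken, label by label, in `CC(=O)c1ccc(-[n:4]2[n:6][c:9](C)[o:1][c:3]2=O)cc1>>CC(=O)c1ccc([N-:4][N+:6]#[C:9]C)cc1.O=[C:3]=[O:1]`? The step drawn here, read from left to right, is a loss of carbon dioxide from a 1,3,4-oxadiazol-2(3H)-one to a nitrile imine.

Start on the left, with the one reactant, `CC(=O)c1ccc(-[n:4]2[n:6][c:9](C)[o:1][c:3]2=O)cc1`. What do you see? You see a five-membered ring of N4, N6, C9, O1 and C3, so walk round it with me. N4 carries an aryl group, a benzene ring with an acetyl group para to the ring nitrogen. N4 is bonded to N6 and to C3. Write the ring out with localised bonds and N6 is joined to C9 by a double bond. C9 carries a methyl group and is bonded to O1. O1 is bonded to C3, and C3 also carries the carbonyl oxygen outside the ring.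

Which bonds go? Two ring bonds break: C9-O1 and N4-C3. Notice that these two share no atom. Which bonds are made? None joins two atoms that were apart. C3-O1 and C9-N6 stay in place and gain in bond order.

What is new on the right? One product is carbon dioxide, `O=[C:3]=[O:1]`, in which C3-O1 has risen to a double bond and C3 bears two double-bonded oxygens. The other is `C[C:9]#[N+:6][N-:4]c1ccc(C(C)=O)cc1`, now an open chain. In it, C9 bears the methyl group and a triple bond to N6, N6 bears a formal positive charge, and N4 bears a formal negative charge and the aryl group.

Both barriers are electronic energies in the gas phase, counted from the reactant at its lowest located minimum, on geometries from B3LYP-D3(BJ)/def2-SVP. This step's barrier is 53.1 kcal/mol at B3LYP/def2-SVP and 53.3 kcal/mol at B3LYP-D3(BJ)/def2-SVP: it moves by +0.2 kcal/mol. Its class, 54 steps computed alike, has a median of +0.1 kcal/mol for that change, with eight of ten from -0.1 kcal/mol to +0.2 kcal/mol: this step lies at the upper edge of that span. A small median move, +0.1 kcal/mol: what counts on a next step of this class computed alike is the allowance, 0.2 kcal/mol around the barrier at B3LYP/def2-SVP with the median added: it held in eight of ten or more of these steps. For this step the sum is 53.2 kcal/mol and the barrier at B3LYP-D3(BJ)/def2-SVP 53.3 kcal/mol: 0.1 kcal/mol apart, within the allowance; taken as it is, the barrier at B3LYP/def2-SVP misses that at B3LYP-D3(BJ)/def2-SVP by 0.2 kcal/mol; this step is itself among the 54 steps counted.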